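Let us begin at the reactant end of the path, where no bond has started to change. Here is the whole step, with labels on the reacting atoms: `C[C:3]1=[C:7](c2ncco2)[C@@H:4]2CC[C@H:8]1[C:1]2=[O:9]>>C[C:3]1=[CH:8]CC[CH:4]=[C:7]1c1ncco1.[C-:1]#[O+:9]`. The step drawn here, read from left to right, is a cheletropic loss of carbon monoxide from a cyclic ketone to a diene.

What do you have on the left? A bicyclic ketone. Its carbonyl carbon, C1, carries the oxygen O9 and stands as a one-atom bridge between the two ring-junction carbons, C4 and C8. Each of these two carbons bears one hydrogen and is drawn with its stereochemistry defined. Two further bridges, each of two atoms, join the same pair of carbons. One is a plain chain of two methylene groups. The other is the carbon-carbon double bond between C3 and C7, with C3 bonded to C8 and C7 bonded to C4.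

What sits on or next to the reacting atoms? C3 carries a methyl group. C7 carries an oxazole ring, attached through the ring carbon that lies between its nitrogen and its oxygen. C1 carries only O9 and its bonds to C4 and C8. The two sides of the ketone bridge therefore differ: next to C4 stands the oxazole-bearing C7, and next to C8 stands the methyl-bearing C3.

And on the right? You find two molecules: the diene `CC1=CCCC=C1c1ncco1`, a six-membered carbon ring with two double bonds, and carbon monoxide, `[C-]#[O+]`. The two methylene groups stay in the ring of the diene, untouched.

Which bonds must change? Two bonds break: C4-C1 and C8-C1. No new bond joins two atoms that were apart in the reactant. Everything else is a change of order. C4-C7 rises to a double bond, C3-C8 rises to a double bond, and C7-C3 drops to a single bond. C1-O9 goes from the double bond of the ketone to the triple bond of carbon monoxide. In the diene, the methyl group stands on C3, now double-bonded to C8, and the oxazole ring stands on C7, now double-bonded to C4. C4 and C8 each keep their one hydrogen and are no longer stereocentres.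

A bond's progress is the share made of its change in Wiberg bond order from end to end of the path; the energies, electronic, in the gas phase, at B3LYP-D3(BJ)/def2-SVP, count from the minimum at the reactant end of the path. The barrier comes to 36.4 kcal/mol, the reaction energy to +11.0 kcal/mol. At the saddle point C4-C1 measures 2.03 Å (bond order 0.43) and C8-C1 measures 2.20 Å (bond order 0.33). The 333 steps of its class, computed alike, have a median of 58% for how far the two breaking bonds have come at the saddle point, and eight of ten lie between 56% and 60%; here it is 58% on the mean: this step lies inside that span. Halved at the median of their reaction energies, +28.4 kcal/mol, these steps show a median of 57% at the saddle points of the less uphill half and of 58% in the other half: within a point of each other: in this class the two halves do not part; this step is of the less uphill half. Three classes computed alike, in the order of their median reaction energies, each with that median and with the median of how far the bonds have come at its saddle points: 145 steps of the kind a 1,3-dipolar cycloaddition of an azide to an alkyne: -66.6 kcal/mol, 22%; 142 steps of the kind a loss of carbon dioxide from a beta-lactone ([2+2] cycloreversion to an alkene): -14.7 kcal/mol, 59%; this step's own class, 333 steps: +28.4 kcal/mol, 58%. On a next step of this step's class allow for 2 points to either side of the class's median: eight of ten or more of its steps lie within that.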